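`N#C[C:7]#[N+:5][N-:2]c1ccccc1.C1C[C:4](=[O:3])C1`

The ring in which the bonds change has five atoms, C7, N5, N2, C4 and O3, and the step draws it: `N#C[C:7]#[N+:5][N-:2]c1ccccc1.C1C[C:4](=[O:3])C1>>N#C[C:7]1=[N:5][N:2](c2ccccc2)[C:4]2(CCC2)[O:3]1`. C7 carries the cyano group and N2 the phenyl group. C4 belongs to a four-membered carbocycle, with O3 as its carbonyl oxygen. Two bonds form, C7-O3 and N2-C4. O3-C4 drops to a single bond, and C7-N5 is drawn triple on the left and double on the right.

The step drawn here, read from left to right, is a 1,3-dipolar cycloaddition of a nitrile imine to a carbonyl group.

How high is the saddle point on the way from left to right? And how many correct numbers can that one saddle point carry?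

What follows is electronic energy at ωB97M-V/def2-TZVP on geometries from B3LYP-D3(BJ)/def2-SVP in the gas phase, with each barrier counted from the separated molecules, wherever nothing else is named. On that footing the saddle point stands at a barrier of 7.3 kcal/mol in electronic energy above the separated molecules at ωB97M-V/def2-TZVP//B3LYP-D3(BJ)/def2-SVP in the gas phase.

What does each further kind of energy make of this? Zero-point energy comes in with a barrier of 8.3 kcal/mol in electronic energy with zero-point energy above the separated molecules at ωB97M-V/def2-TZVP//B3LYP-D3(BJ)/def2-SVP in the gas phase. Going from electronic energy to electronic energy with zero-point energy at B3LYP-D3(BJ)/def2-SVP in the gas phase moves the barrier, counted from the separated molecules, by 1.0 kcal/mol: the two values count as about the same.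

The enthalpy of activation is the enthalpy difference between the transition state and the starting point, which adds thermal energy and the pressure-volume term to the electronic and zero-point energy. For this step the calculation has a barrier of 7.8 kcal/mol in enthalpy above the separated molecules at ωB97M-V/def2-TZVP//B3LYP-D3(BJ)/def2-SVP in the gas phase.

Free energy brings a barrier of 21.5 kcal/mol in free energy (harmonic, 1 atm) above the separated molecules at ωB97M-V/def2-TZVP//B3LYP-D3(BJ)/def2-SVP in the gas phase. Going from electronic energy to free energy (harmonic, 1 atm) at B3LYP-D3(BJ)/def2-SVP in the gas phase raises the barrier, counted from the separated molecules, by 14.2 kcal/mol. Treating the low modes after Grimme gives a barrier of 21.7 kcal/mol in free energy (low modes after Grimme, 1 atm) above the separated molecules at ωB97M-V/def2-TZVP//B3LYP-D3(BJ)/def2-SVP in the gas phase.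

The standard state is the last variable of this kind. It brings a barrier of 19.6 kcal/mol in free energy (harmonic, 1 M) above the separated molecules at ωB97M-V/def2-TZVP//B3LYP-D3(BJ)/def2-SVP in the gas phase. The same change with the Grimme treatment brings a barrier of 19.8 kcal/mol in free energy (low modes after Grimme, 1 M) above the separated molecules at ωB97M-V/def2-TZVP//B3LYP-D3(BJ)/def2-SVP in the gas phase.

From where is all this counted? Up to here the count has started from the separated molecules. The two partners also form a complex at the reactant end of the path, and that minimum is a starting point of its own. From there the saddle point stands at a barrier of 15.2 kcal/mol in electronic energy above the complex of the two partners at ωB97M-V/def2-TZVP//B3LYP-D3(BJ)/def2-SVP in the gas phase. The free energy on this zero comes out as a barrier of 17.3 kcal/mol in free energy (harmonic, 1 atm) above the complex of the two partners at ωB97M-V/def2-TZVP//B3LYP-D3(BJ)/def2-SVP in the gas phase. Counted from the complex of the two partners the barrier in electronic energy at B3LYP-D3(BJ)/def2-SVP in the gas phase is 9.6 kcal/mol higher than counted from the separated molecules. Keep basis-set superposition in mind: with a double-zeta basis, partners that sit close use each other's basis functions, so the complex and the saddle point both come out a few kcal/mol too low relative to the separated molecules.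

Where does the step lead? The step ends with a reaction energy that comes to -35.5 kcal/mol in electronic energy between the minima at the two ends of the path at B3LYP-D3(BJ)/def2-SVP in the gas phase. The path shows a reaction energy that comes to -44.8 kcal/mol in electronic energy between the minima at the two ends of the path at ωB97M-V/def2-TZVP//B3LYP-D3(BJ)/def2-SVP in the gas phase.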